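How high is the barrier of this step, and how much does that number depend on the level of theory?

Start with the bonds to be made and broken, as labelled in `[N-:1]=[N+:2]=[O:3].Fc1cc(F)cc(C[C:9]#[CH:5])c1>>Fc1cc(F)cc(C[c:9]2[o:3][n:2][n:1][cH:5]2)c1`. Two bonds have to be made, O3-C9 and N1-C5. None is drawn as broken: O3-N2, N2-N1 and C9-C5 all remain as bonds of the product. O3 and N1 are the two ends of the chain N1, N2, O3, and C9 and C5 are the carbons of the triple bond. C9 carries the methylene group with the difluorophenyl ring, and C5 carries a hydrogen. Each end of the chain takes one carbon, so the product has a five-membered ring of O3, N2, N1, C5 and C9.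

The step drawn here, read from left to right, is a 1,3-dipolar cycloaddition of nitrous oxide to an alkyne.

The saddle point and the minima on both sides were optimised at B3LYP-D3(BJ)/def2-SVP, and at the saddle point the reacting atoms form a ring of five atoms. Every other level is a single point on those geometries. So there are two questions to put. What barrier does each level give for this one saddle point? And how far does each single point lie from the geometry's own level?

Barriers are counted from the separated molecules; unless something else is named they are given in electronic energy, in the gas phase, at B3LYP-D3(BJ)/def2-SVP. The starting number is a barrier of 22.7 kcal/mol at B3LYP-D3(BJ)/def2-SVP in the gas phase, in electronic energy, above the separated molecules. The first single point gives a barrier of 25.0 kcal/mol at B3LYP/6-31G(d)//B3LYP-D3(BJ)/def2-SVP in the gas phase, in electronic energy, above the separated molecules. Next comes a barrier of 26.0 kcal/mol at B3LYP-D3(BJ)/def2-TZVP//B3LYP-D3(BJ)/def2-SVP in the gas phase, in electronic energy, above the separated molecules. Three levels remain. The calculation arrives at a barrier of 27.4 kcal/mol at ωB97X-D/def2-SVP//B3LYP-D3(BJ)/def2-SVP in the gas phase, in electronic energy, above the separated molecules for the first of these. The second yields a barrier of 28.3 kcal/mol at ωB97M-V/def2-TZVP//B3LYP-D3(BJ)/def2-SVP in the gas phase, in electronic energy, above the separated molecules. The third stands at a barrier of 31.5 kcal/mol at M06-2X/def2-TZVP//B3LYP-D3(BJ)/def2-SVP in the gas phase, in electronic energy, above the separated molecules.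

Now the other end of the step: what separates the two sides of the reaction? The geometry's own level has a -45.6 kcal/mol reaction energy at B3LYP-D3(BJ)/def2-SVP in the gas phase, in electronic energy, between the separate, relaxed molecules of the two sides. The next two levels bring a -46.5 kcal/mol reaction energy at B3LYP/6-31G(d)//B3LYP-D3(BJ)/def2-SVP in the gas phase, in electronic energy, between the separate, relaxed molecules of the two sides and a -40.0 kcal/mol reaction energy at B3LYP-D3(BJ)/def2-TZVP//B3LYP-D3(BJ)/def2-SVP in the gas phase, in electronic energy, between the separate, relaxed molecules of the two sides. The remaining three bring a -48.7 kcal/mol reaction energy at ωB97X-D/def2-SVP//B3LYP-D3(BJ)/def2-SVP in the gas phase, in electronic energy, between the separate, relaxed molecules of the two sides and a -45.8 kcal/mol reaction energy at ωB97M-V/def2-TZVP//B3LYP-D3(BJ)/def2-SVP in the gas phase, in electronic energy, between the separate, relaxed molecules of the two sides, and then a -42.2 kcal/mol reaction energy at M06-2X/def2-TZVP//B3LYP-D3(BJ)/def2-SVP in the gas phase, in electronic energy, between the separate, relaxed molecules of the two sides.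

Back to the barrier, for the differences, level by level in the same order. To begin with, set against B3LYP-D3(BJ)/def2-SVP, B3LYP/6-31G(d)//B3LYP-D3(BJ)/def2-SVP raises the barrier, counted from the separated molecules, by 2.3 kcal/mol, both in electronic energy in the gas phase. Next, set against B3LYP-D3(BJ)/def2-SVP, B3LYP-D3(BJ)/def2-TZVP//B3LYP-D3(BJ)/def2-SVP raises the barrier, counted from the separated molecules, by 3.3 kcal/mol, both in electronic energy in the gas phase. Then, set against B3LYP-D3(BJ)/def2-SVP, ωB97X-D/def2-SVP//B3LYP-D3(BJ)/def2-SVP raises the barrier, counted from the separated molecules, by 4.7 kcal/mol, both in electronic energy in the gas phase. After that, set against B3LYP-D3(BJ)/def2-SVP, ωB97M-V/def2-TZVP//B3LYP-D3(BJ)/def2-SVP raises the barrier, counted from the separated molecules, by 5.6 kcal/mol, both in electronic energy in the gas phase. Finally, set against B3LYP-D3(BJ)/def2-SVP, M06-2X/def2-TZVP//B3LYP-D3(BJ)/def2-SVP raises the barrier, counted from the separated molecules, by 8.8 kcal/mol, both in electronic energy in the gas phase.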